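Okay, the drawing first: `C/[C:4](=[CH:9]/[C:6](c1ccc(Cl)cc1)=[O:1])[O:3][CH:8]=O>>C[C:4](/[CH:9]=[C:6](/c1ccc(Cl)cc1)[O:1][CH:8]=O)=[O:3]`. Left side. C4 carries the methyl group and O3, and it is double-bonded to C9. O3 carries the formyl group, whose carbon is C8. C9 is joined to C6. C6 carries the chlorophenyl ring and is double-bonded to O1. Right side: C8 sits on O1. I commit to the bond changes. O1-C8 forms. O3-C8 breaks. C6-C9 rises to a double bond. C4-O3 rises to a double bond. O1-C6 drops to a single bond. C9-C4 drops to a single bond.

The step drawn here, read from left to right, is a 1,5-shift of an acyl group between the two oxygens of an enol ester of a 1,3-dicarbonyl compound.

What would one guess from the structures alone? The forecaster reasoned that O1 would act as the nucleophile toward C8, with O3 as the leaving group. The forecaster thought the formyl carbon was small and strongly electrophilic. It expected a moderate barrier, with some cost from pyramidalization at C8 and lost conjugation in the backbone. The forecaster argued that the acyl transfer would carry addition-elimination character. It expected O1-C8 to change before O3-C8. It reasoned that the methyl and chlorophenyl ends were nearly equivalent, so the step should be close to thermoneutral. The forecaster concluded that the transition state would lie centrally. It pictured a single concerted passage through one transition state.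

Now the calculation. Two conventions come first. The setting, unless another is named: electronic energy, B3LYP-D3(BJ)/def2-SVP, the gas phase, with a barrier measured from the minimum at the reactant end of the path. The bond orders are of Wiberg's kind, in the IAO basis.

I watch O1-C8 and O3-C8. 26% of the way along the stretch of the path in which the bonds change, the electronic energy at B3LYP-D3(BJ)/def2-SVP in the gas phase lies 4.7 kcal/mol above the minimum at the reactant end of the path; O1-C8 measures 2.08 Å (bond order 0.17), O3-C8 measures 1.43 Å (0.87).

Where does the transition state lie? The transition state is reached at 54% of the stretch of the path in which the bonds change. The blind forecast that the transition state would be central holds: judged by how far the bond changes have come at the transition state, 51% on average (under 40% early, over 60% late), the transition state is central; the per cent of the stretch says where it lies on the way, which is another measure.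

How high is the climb? The calculation gives an 11.6 kcal/mol barrier at ωB97M-V/def2-TZVP//B3LYP-D3(BJ)/def2-SVP in the gas phase, in electronic energy, above the minimum at the reactant end of the path. Beside it stands a 10.4 kcal/mol barrier at B3LYP-D3(BJ)/def2-SVP in the gas phase, in electronic energy, above the minimum at the reactant end of the path. The blind forecast of 27.0 kcal/mol for the barrier in electronic energy above the minimum at the reactant end of the path at B3LYP-D3(BJ)/def2-SVP in the gas phase came out 16.6 kcal/mol too high.

Do O1-C8 and O3-C8 change together, or one after the other? O1-C8 reaches half of its change at 52% of the stretch of the path in which the bonds change, and O3-C8 reaches half of its change at 55% of that stretch. O1-C8 and O3-C8 are about equally far along at the transition state. The blind forecast that O1-C8 would change before O3-C8 along the path stays open: the calculation does not settle it.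

As for the shape of the path, the forecast that the path would run in one stage holds: the path has a single stage.

Back to O3-C8 now, and to O1-C8 with it. 76% of the way along the stretch of the path in which the bonds change, the electronic energy at B3LYP-D3(BJ)/def2-SVP in the gas phase lies 6.0 kcal/mol above the minimum at the reactant end of the path; O1-C8 measures 1.46 Å (bond order 0.82), O3-C8 measures 2.00 Å (0.22).

The point at 76% of that stretch is not the path's end: its energy stands 5.5 kcal/mol above the minimum at the product end of the path.

For the whole step I get a 0.5 kcal/mol reaction energy at B3LYP-D3(BJ)/def2-SVP in the gas phase, in electronic energy, between the minima at the two ends of the path.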